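Start with the bonds, and read the drawing with me: `O=[C:6]=[C:8](Cl)Cl.C1COC([C:5]#[CH:7])O1>>O=[C:6]1[C:8](Cl)(Cl)[C:5](C2OCCO2)=[CH:7]1`. Two new bonds form, C8-C5 and C6-C7. C8-C6 drops to a single bond and C7-C5 drops to a double bond. The product is drawn with a four-membered carbon ring. The step drawn here, read from left to right, is a [2+2] cycloaddition of a ketene with an alkyne to a cyclobutenone. Partner A is `O=[C:6]=[C:8](Cl)Cl`, which bears C6 and C8, and partner B is `[CH:7]#[C:5]C1OCCO1`, which bears C5 and C7.

What sits on the reacting atoms? C6 carries the oxygen and C8 carries two chlorines. C5 carries the ring with its two oxygens, and C7 carries a hydrogen. C5 and C7 are the two ends of the triple bond of partner B. So here is what you have to ask. Do the two new bonds grow at one pace? Which partner gives electrons? How high is the climb, and where does it end?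

What do you find at the saddle point? The optimised structure has a single imaginary frequency of 323i cm-1 and lengths of 2.81 Å for C8-C5 and 1.82 Å for C6-C7 at the transition state. For comparison, the ring in the product has a C8-C5 distance of 1.52 Å at the product end of the path and a C6-C7 distance of 1.49 Å. To put a figure on each bond, note that the bond orders are of Wiberg's kind, in the IAO basis and the charges are IAO charges, at B3LYP-D3(BJ)/def2-SVP. How far has each bond come? C6-C7 stands at 45% of its change in bond order at the transition state, and C8-C5 stands at 10% of its change in bond order. And where between reactant and product are you at this point? The transition state is early.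

Now the sequence. Along the path C6-C7 changes before C8-C5. Is there a stop on the way? The path runs in two stages through a single transition state, with no minimum between them.

Which partner gives electrons, then? Begin with the frontier orbitals: the gap from the HOMO of partner B to the LUMO of partner A at B3LYP-D3(BJ)/def2-SVP, 4.7 eV, is smaller than the gap from the HOMO of partner A to the LUMO of partner B at B3LYP-D3(BJ)/def2-SVP, 7.1 eV. Now follow the charge itself: partner B has given up 0.27 e of charge at the transition state. Take one atom of partner B: the path starts with -0.06 e on C5 at the reactant end of the path, and the saddle point has 0.07 e on C5 at the transition state.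

How high is the climb? Unless something else is named, an energy here is an electronic energy at ωB97M-V/def2-TZVP on geometries from B3LYP-D3(BJ)/def2-SVP in the gas phase and a barrier is counted from the complex of the two partners. The calculation gives a barrier of 19.4 kcal/mol at ωB97M-V/def2-TZVP//B3LYP-D3(BJ)/def2-SVP in the gas phase, in electronic energy, above the complex of the two partners. And where does the step end? It ends with a -53.2 kcal/mol reaction energy at ωB97M-V/def2-TZVP//B3LYP-D3(BJ)/def2-SVP in the gas phase, in electronic energy, between the minima at the two ends of the path.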